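How does an orthoacid hand both a hydrogen and a hydroxyl group to ethene in one step? Look at the two reactants with me. One is ethene, `[CH2:9]=[CH2:7]`. The other is `C=C(C)[C:2](O)([OH:5])[OH:4]`, where C2 carries three hydroxyl groups and an isopropenyl group. The products are the acid `C=C(C)[C:2](O)=[O:4]` and ethanol, `[CH3:9][CH2:7][OH:5]`.

Now list the changes. Two bonds form: C9-H4 is a new bond, and C7-O5 is a new bond as well. Two bonds break: H4-O4 is lost, and O5-C2 is lost. In the drawings C2-O4 rises to a double bond, and C7-C9 drops to a single bond. Count the reacting atoms: C2, O4, H4, C9, C7, O5. At the transition state they form a ring of six atoms.

What do you want to know next? How long are the four bonds at the saddle point, and how much has each of them changed there?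

Bond orders (Wiberg, IAO basis) and IAO charges are ours, at B3LYP-D3(BJ)/def2-SVP on the geometries of the RGD1 data set. The saddle point and the energies are that set's own: electronic energies at B3LYP-D3/TZVP in the gas phase, each side as the set optimised it, each molecule on its own. The set assigned the saddle point to this reaction with a trained classifier, and it reports no path followed from it at a DFT level.

The optimised saddle point has 1.27 Å for C9-H4 and 1.96 Å for C7-O5 and 1.37 Å for H4-O4 and 1.61 Å for O5-C2 at the transition state. What about the hydrogen, held between O4 and C9? The bond orders show an H4-O4 bond order of 0.32 beside a C9-H4 bond order of 0.53. And the hydroxyl oxygen O5, held between C2 and C7? There you find an O5-C2 bond order of 0.65 and a C7-O5 bond order of 0.42.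

How do the two breaking bonds compare? Here at the transition state, H4-O4 is further along than O5-C2. In shares of change, H4-O4 stands at 62% of its change in bond order at the transition state, and O5-C2 stands at 32% of its change in bond order. Set against the new bond to hydrogen, at the transition state, O5-C2 is less advanced than C9-H4.

Does the saddle point look like the reactants or like the products? Over the whole ring, on average the four forming and breaking bonds stand at 48% of their change in bond order at the transition state, and the transition state is central.

Only now the energies. How high is the climb? The calculation gives a barrier above the separate reactants that comes to 41.8 kcal/mol. How do the two sides compare? You get a reaction energy that comes to -22.3 kcal/mol. And the way back? Ethanol and the acid face a 64.1 kcal/mol reverse barrier above the separate products.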